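I look at the step as drawn: `[Cl:4][c:9]1nc([C@@H]2CN3CCC2CC3)cnc1.n1ccc[n-:5]1>>[Cl-:4].C1N2CCC(C1)[C@@H](C2)c1n[c:9](-[n:5]2cccn2)cnc1`. The forecaster judged C9 strongly activated. It reasoned that a ring nitrogen next to C9 and another across the ring would spread the incoming negative charge, but it was mistaken about the second nitrogen, which is meta to C9 and cannot take that charge by resonance. The forecaster judged the saturated bicyclic amine too remote to matter much.

What happens here is an attack of an anion at a halogen-bearing aromatic carbon.

I read the drawing myself now. The substrate carries a six-membered ring with two nitrogens. The pyrazolide is a five-membered ring with two neighbouring nitrogens. The negative charge is drawn on N5. Cl4 is bonded to C9. In the product N5 is bonded to C9, and chloride stands alone. So C9-N5 forms and Cl4-C9 breaks. That much I can commit to from the structures.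

How high does the barrier lie? The forecaster thought chloride would be a good leaving group. It judged the pyrazolide a fairly stabilised anion and a rather weak nucleophile. It reasoned that the anion would begin tightly bound through contacts with ring hydrogens, and that part of this binding would be given up in the attack. The forecaster inferred a figure for the barrier from these points.

How long are the two changing bonds at the top? The forecaster expected C9-N5 to stay long beside a normal aryl nitrogen bond. The forecaster reasoned that a good leaving group would need only a moderate stretch of Cl4-C9. It expected C9 to pyramidalise as that bond stretched.

Now I turn to the numbers. Energies and coordinates stem from OrbMol v2, a neural network potential. Numbers mean gas-phase electronic energy, counted from the two partners' complex.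

The height comes first. The calculation shows a barrier that comes to 11.4 kcal/mol. The blind forecast of 11.0 kcal/mol for the barrier lay 0.4 kcal/mol too low. For the overall step I write down a reaction energy of -35.1 kcal/mol between the minima at either end, with the products together as one complex. The barrier starts from a single arrangement and conformer of the partners, and a lower one may exist.

I take the bonds one at a time. Now the forming one. The saddle point shows a C9-N5 distance of 1.94 Å at the transition state. The guess of 1.90 Å for C9-N5 ended up 0.04 Å too short. The product has a C9-N5 length of 1.40 Å at the product end of the path.

Bond orders come next. Wiberg bond orders and charges are from GFN2-xTB. The saddle point carries C9-N5 with a bond order of 0.42 at the saddle point, beside Cl4-C9 with a bond order of 0.86.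

Now the breaking one. The reactant has Cl4-C9 measuring 1.75 Å at the start of the path. The saddle point has Cl4-C9 measuring 1.80 Å at the saddle point. The forecast of 2.05 Å for Cl4-C9 ended up 0.25 Å too long. The potential approximates ωB97M-V with def2-TZVPD. The energy of the saddle point was lowered by three tenths of a kcal/mol, a shift fitted to DFT on like steps.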